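`C/[CH:4]=[CH:2]/[CH:8]=[CH:1]/Cl.Clc1ccccc1[CH:7]=[O:5]`

The ring in which the bonds change at the saddle point is made of the six reacting atoms C4, C2, C8, C1, O5 and C7 of the step `C/[CH:4]=[CH:2]/[CH:8]=[CH:1]/Cl.Clc1ccccc1[CH:7]=[O:5]>>C[C@H:4]1[CH:2]=[CH:8][C@@H:1](Cl)[O:5][C@@H:7]1c1ccccc1Cl`.

The step drawn here, read from left to right, is a hetero-Diels-Alder reaction of a diene with a heterodienophile.

The saddle point is exo. C4 carries the methyl group, C1 a chlorine atom, and C7 the chlorophenyl group. Two bonds form, C4-C7 and C1-O5. C2-C8 rises to a double bond, while C4-C2, C8-C1 and C7-O5 each drop to a single bond.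

How high is the barrier of this step, and what is its reaction energy? The saddle point and the minima on both sides were optimised at B3LYP-D3(BJ)/def2-SVP, and every other level below is a single point on those geometries. Here the level is B3LYP-D3(BJ)/def2-SVP in the gas phase, energies are told in electronic energy and a barrier is measured from the separated molecules, save where something else is named. For the optimised saddle point the calculation finds a barrier of 21.1 kcal/mol at B3LYP-D3(BJ)/def2-SVP in the gas phase, in electronic energy, above the separated molecules. Read from left to right, the step comes with a -27.2 kcal/mol reaction energy at B3LYP-D3(BJ)/def2-SVP in the gas phase, in electronic energy, between the separate, relaxed molecules of the two sides.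

The basis set is the next thing to exchange. What barrier belongs to this saddle point with B3LYP-D3(BJ)/6-31G(d) in place of the level of the optimisation? This single point carries a barrier of 21.1 kcal/mol at B3LYP-D3(BJ)/6-31G(d)//B3LYP-D3(BJ)/def2-SVP in the gas phase, in electronic energy, above the separated molecules. Between the two sides of the step stands a -26.9 kcal/mol reaction energy at B3LYP-D3(BJ)/6-31G(d)//B3LYP-D3(BJ)/def2-SVP in the gas phase, in electronic energy, between the separate, relaxed molecules of the two sides. Set against B3LYP-D3(BJ)/def2-SVP, B3LYP-D3(BJ)/6-31G(d)//B3LYP-D3(BJ)/def2-SVP moves the barrier, counted from the separated molecules, by 0.0 kcal/mol: the two values count as about the same; both barriers are in electronic energy in the gas phase.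

The basis set now stays for two further questions, and the functional changes. What comes with B3LYP/6-31G(d)? The saddle point here has a barrier of 32.4 kcal/mol at B3LYP/6-31G(d)//B3LYP-D3(BJ)/def2-SVP in the gas phase, in electronic energy, above the separated molecules. From left to right the step shows a -16.6 kcal/mol reaction energy at B3LYP/6-31G(d)//B3LYP-D3(BJ)/def2-SVP in the gas phase, in electronic energy, between the separate, relaxed molecules of the two sides. Set against B3LYP-D3(BJ)/def2-SVP, B3LYP/6-31G(d)//B3LYP-D3(BJ)/def2-SVP raises the barrier, counted from the separated molecules, by 11.3 kcal/mol; both barriers are in electronic energy in the gas phase.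

And what of M06-2X/6-31G(d), on that basis set still? Its single point yields a barrier of 23.2 kcal/mol at M06-2X/6-31G(d)//B3LYP-D3(BJ)/def2-SVP in the gas phase, in electronic energy, above the separated molecules. For the two sides of the step it yields a -33.1 kcal/mol reaction energy at M06-2X/6-31G(d)//B3LYP-D3(BJ)/def2-SVP in the gas phase, in electronic energy, between the separate, relaxed molecules of the two sides. Set against B3LYP-D3(BJ)/def2-SVP, M06-2X/6-31G(d)//B3LYP-D3(BJ)/def2-SVP raises the barrier, counted from the separated molecules, by 2.1 kcal/mol; both barriers are in electronic energy in the gas phase.

One question remains, on ωB97X-D/6-311+G(d,p), whose name differs in functional and in basis set alike: what barrier does it give for this saddle point? The single point there comes to a barrier of 26.3 kcal/mol at ωB97X-D/6-311+G(d,p)//B3LYP-D3(BJ)/def2-SVP in the gas phase, in electronic energy, above the separated molecules. Across the step it has a -28.9 kcal/mol reaction energy at ωB97X-D/6-311+G(d,p)//B3LYP-D3(BJ)/def2-SVP in the gas phase, in electronic energy, between the separate, relaxed molecules of the two sides. Set against B3LYP-D3(BJ)/def2-SVP, ωB97X-D/6-311+G(d,p)//B3LYP-D3(BJ)/def2-SVP raises the barrier, counted from the separated molecules, by 5.2 kcal/mol; both barriers are in electronic energy in the gas phase.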